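We begin with the ring of atoms in which the bonds change, and to see it we put the whole step on the board: `ClC(Cl)(Cl)[C:6]([O:5][C@@H:2](c1ccco1)[CH:7]=[CH2:3])=[NH:9]>>ClC(Cl)(Cl)[C:6](=[O:5])[NH:9][CH2:3]/[CH:7]=[CH:2]/c1ccco1`. At the saddle point the reacting atoms N9, C6, O5, C2, C7 and C3 form a ring of six, and its shape is a chair.

Let us read the left side. C6 carries the trichloromethyl group, a double bond to N9 and a single bond to O5. O5 is bonded to C2, which bears the furan ring and joins C7, and C7 holds a double bond to the terminal carbon C3. On the right, C3 is a methylene end bonded to N9, C2 and C7 share a double bond beside the furan ring, and C6 keeps its trichloromethyl group while holding O5 by a double bond and N9 by a single one. So N9-C3 forms and O5-C2 breaks. C6-O5 rises to a double bond, and so does C2-C7. N9-C6 drops to a single bond, and so does C7-C3.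

As drawn, from left to right, this step is a [3,3]-sigmatropic rearrangement of an allylic imidate to an amide (the Overman type).

We have one set of structures to work with: the saddle point and the minima on both sides were optimised at B3LYP-D3(BJ)/def2-SVP in the gas phase. Each other level enters as a single point on those structures. Two questions stand open. What does going to each of the other levels do to the barrier? And how high is the barrier at each of them?

Before any energy, we fix our terms. The setting, unless another is named: electronic energy, B3LYP-D3(BJ)/def2-SVP, the gas phase; a barrier is measured from the reactant at its lowest located minimum.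

We begin with the level whose name opens like that of the geometry's own: going from B3LYP-D3(BJ)/def2-SVP to B3LYP/6-31G(d)//B3LYP-D3(BJ)/def2-SVP, in electronic energy in the gas phase, moves the barrier, counted from the reactant at its lowest located minimum, by 0.5 kcal/mol, which counts as about the same. Two levels remain, and they share a basis set. We take one of them: going from B3LYP-D3(BJ)/def2-SVP to M06-2X/def2-TZVP//B3LYP-D3(BJ)/def2-SVP, in electronic energy in the gas phase, raises the barrier, counted from the reactant at its lowest located minimum, by 9.2 kcal/mol. Now the other of the pair: going from B3LYP-D3(BJ)/def2-SVP to PBE0-D3(BJ)/def2-TZVP//B3LYP-D3(BJ)/def2-SVP, in electronic energy in the gas phase, raises the barrier, counted from the reactant at its lowest located minimum, by 2.6 kcal/mol.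

Now the heights themselves, in that same order. Keeping the structures of the saddle point and of the minima on both sides as B3LYP-D3(BJ)/def2-SVP gave them, the barrier in electronic energy above the reactant at its lowest located minimum in the gas phase is 22.3 kcal/mol at B3LYP-D3(BJ)/def2-SVP, 22.8 kcal/mol at B3LYP/6-31G(d), 31.5 kcal/mol at M06-2X/def2-TZVP and 24.9 kcal/mol at PBE0-D3(BJ)/def2-TZVP.

What of the far end of the path, the product `O=C(NC/C=C/c1ccco1)C(Cl)(Cl)Cl`, set against the reactant `C=C[C@@H](OC(=N)C(Cl)(Cl)Cl)c1ccco1`? The geometry's own level gives a reaction energy in electronic energy between the reactant and the product, each at its lowest located minimum at B3LYP-D3(BJ)/def2-SVP in the gas phase that comes to -28.2 kcal/mol. Next on our board stands a reaction energy in electronic energy between the reactant and the product, each at its lowest located minimum at B3LYP/6-31G(d)//B3LYP-D3(BJ)/def2-SVP in the gas phase that comes to -27.3 kcal/mol. We write beside it a reaction energy in electronic energy between the reactant and the product, each at its lowest located minimum at M06-2X/def2-TZVP//B3LYP-D3(BJ)/def2-SVP in the gas phase that comes to -23.5 kcal/mol. The row closes with a reaction energy in electronic energy between the reactant and the product, each at its lowest located minimum at PBE0-D3(BJ)/def2-TZVP//B3LYP-D3(BJ)/def2-SVP in the gas phase that comes to -27.3 kcal/mol.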